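Notes for later. Reactant end: two separate molecules. The ring is `OC[c:8]1nc[cH:5][n:4][n:1]1`, six atoms, three of them nitrogen. N1 and N4 are neighbours, C8 carries the hydroxymethyl group, C5 carries a hydrogen, and C8 and C5 are three bonds apart whichever way round the ring I count. The partner is the terminal alkyne `Clc1ccc(C[C:2]#[CH:3])cc1`: C3 carries the hydrogen, C2 carries the chlorobenzyl group.

The step as drawn: `OC[c:8]1nc[cH:5][n:4][n:1]1.Clc1ccc(C[C:2]#[CH:3])cc1>>OC[c:8]1nc[cH:5][c:2](Cc2ccc(Cl)cc2)[cH:3]1.[N:4]#[N:1]`. Reading the drawing, two bonds form, C8-C3 and C5-C2, and two break, C8-N1 and N4-C5. N1 and N4 leave as dinitrogen, `N#N`. The new six-membered ring holds C8, C3, C2, C5, the remaining ring nitrogen and the unlabelled ring carbon, which gives `OCc1cc(Cc2ccc(Cl)cc2)ccn1`.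

The step drawn here, read from left to right, is a Diels-Alder reaction of a triazine or pyridazine with an alkyne in which dinitrogen leaves in the same kinetic step. From the saddle point the path followed at this level leads down to the aromatic ring and dinitrogen; at the bicyclic adduct's geometry, far below the saddle point, it crosses a nearly flat shelf, falling only a little, without stopping at a minimum: on this path cycloaddition and loss of dinitrogen are one step.

Conventions for everything below: the setting, unless another is named: electronic energy, B3LYP-D3(BJ)/def2-SVP, the gas phase, with a barrier measured from the complex of the two partners. For the bonds, by bond order is meant the Wiberg bond order in the IAO basis.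

The atoms to watch are the pairs C8 with C3 and C5 with C2. 1% of the way along the stretch of the path in which the bonds change, the electronic energy at B3LYP-D3(BJ)/def2-SVP in the gas phase lies 18.4 kcal/mol above the complex of the two partners; C8-C3 measures 2.42 Å (bond order 0.10), C5-C2 measures 2.55 Å (0.08), C8-N1 measures 1.35 Å (1.36), N4-C5 measures 1.34 Å (1.45).

Where does the transition state lie? The transition state lies at 12% of the stretch of the path in which the bonds change.

How high is it? The climb comes out as a barrier of 28.0 kcal/mol above the complex of the two partners, in electronic energy at B3LYP-D3(BJ)/def2-SVP in the gas phase. Beside it stands a barrier of 28.7 kcal/mol above the complex of the two partners, in electronic energy at ωB97M-V/def2-TZVP//B3LYP-D3(BJ)/def2-SVP in the gas phase.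

How far have the four bonds gone at that saddle point? The four forming and breaking bonds have made 21% of their change in bond order at the transition state, on average: by that measure (under 40% early, over 60% late) it is early; where it lies on the way, in per cent of the stretch, is another measure. As for the two ring bonds that break, C8-N1 and N4-C5 are about equally far along at the transition state.

Do the bonds change together or one after the other? Along the path C8-C3 and C5-C2 change together, and along the path C8-N1 and N4-C5 change together. Across the two pairs, along the path C8-C3 changes before C8-N1, and along the path C5-C2 changes before N4-C5.

Where in the stretch does each bond reach the midpoint of its change? C8-C3 reaches half of its change at 20% of the stretch of the path in which the bonds change, and C5-C2 reaches half of its change at 22% of that stretch. For the ring bonds, C8-N1 reaches half of its change at 76% of that stretch, and N4-C5 reaches half of its change at 76% of that stretch. Shape of the whole thing: the path runs in two stages through a single transition state, with no minimum between them.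

The bonds to look at now are C8-N1 and N4-C5, the two that break, with N1 and N4 on their way to dinitrogen. 98% of the way along the stretch of the path in which the bonds change, the electronic energy at B3LYP-D3(BJ)/def2-SVP in the gas phase lies 57.1 kcal/mol below the complex of the two partners; C8-C3 measures 1.42 Å (bond order 1.31), C5-C2 measures 1.41 Å (1.32), C8-N1 measures 2.28 Å (0.09), N4-C5 measures 2.31 Å (0.10). The path goes on beyond the point at 98% of that stretch: the energy there is still 31.2 kcal/mol above the minimum at the product end of the path. The calculation gives a reaction energy of -88.3 kcal/mol between the minima at the two ends of the path, in electronic energy at B3LYP-D3(BJ)/def2-SVP in the gas phase.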